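Look at `C[c:4]1[n:6][cH:8][cH:7][n:2][n:3]1.CC(C)/[CH:9]=[CH:1]/C>>CC(C)[C@@H:9]1[C@@:4]2(C)[N:6]=[CH:8][C@H:7]([N:2]=[N:3]2)[C@H:1]1C` and start with what sits on the reacting atoms. C4 carries a methyl group and stands between N3 and N6. C7 carries only a hydrogen and stands between N2 and C8. On the alkene, C9 bears an isopropyl group and C1 a methyl group.

The step drawn here, read from left to right, is a Diels-Alder reaction of an azine with an alkene.

What must change? Two bonds form, C4-C9 and C7-C1. C9-C1 drops to a single bond, N3-N2 rises to a double bond, and N6-C8 rises to a double bond.

How high should the barrier be? The forecaster reasoned that an alkene with only alkyl groups would leave a frontier-orbital gap that was not small. It expected resistance at C4, which would have to become a quaternary center bonded to C9. It reasoned that the ring would also pay for its lost stabilization in the transition state.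

And the overall energy? The forecaster reasoned that two sigma bonds would replace one pi bond and part of the ring's stabilization, a mistaken tally, since the step loses two pi bonds and all of the ring's aromaticity. It expected the new quaternary center to trim the energy released.

Now you need a convention. What follows is electronic energy at ωB97M-V/def2-TZVP on geometries from B3LYP-D3(BJ)/def2-SVP in the gas phase wherever nothing else is named, with each barrier counted from the separated molecules.

For the climb in electronic energy, the calculation gives a 22.7 kcal/mol barrier in electronic energy above the separated molecules at ωB97M-V/def2-TZVP//B3LYP-D3(BJ)/def2-SVP in the gas phase. The blind forecast of 29.0 kcal/mol for the barrier in electronic energy above the separated molecules at ωB97M-V/def2-TZVP//B3LYP-D3(BJ)/def2-SVP in the gas phase came out 6.3 kcal/mol too high.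

What happens when you change the kind of energy? Zero-point energy comes next, with a 24.8 kcal/mol barrier in electronic energy with zero-point energy above the separated molecules at ωB97M-V/def2-TZVP//B3LYP-D3(BJ)/def2-SVP in the gas phase. Enthalpy brings a 23.7 kcal/mol barrier in enthalpy above the separated molecules at ωB97M-V/def2-TZVP//B3LYP-D3(BJ)/def2-SVP in the gas phase. The harmonic free energy stands at a 39.3 kcal/mol barrier in free energy (harmonic, 1 atm) above the separated molecules at ωB97M-V/def2-TZVP//B3LYP-D3(BJ)/def2-SVP in the gas phase.

What does Grimme's treatment of low modes do? It gives each vibration an entropy between that of a harmonic oscillator and that of a free rotor, closer to the rotor the softer the vibration. With it you get a 39.5 kcal/mol barrier in free energy (low modes after Grimme, 1 atm) above the separated molecules at ωB97M-V/def2-TZVP//B3LYP-D3(BJ)/def2-SVP in the gas phase.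

Now take the other standard state. The harmonic treatment brings a 37.4 kcal/mol barrier in free energy (harmonic, 1 M) above the separated molecules at ωB97M-V/def2-TZVP//B3LYP-D3(BJ)/def2-SVP in the gas phase. Grimme's treatment brings a 37.6 kcal/mol barrier in free energy (low modes after Grimme, 1 M) above the separated molecules at ωB97M-V/def2-TZVP//B3LYP-D3(BJ)/def2-SVP in the gas phase.

From where do you count? So far every climb began at the separated molecules. Start from the complex of the two partners and you arrive at a 27.9 kcal/mol barrier in electronic energy above the complex of the two partners at ωB97M-V/def2-TZVP//B3LYP-D3(BJ)/def2-SVP in the gas phase. From that same complex, Grimme's treatment brings a 31.4 kcal/mol barrier in free energy (low modes after Grimme, 1 atm) above the complex of the two partners at ωB97M-V/def2-TZVP//B3LYP-D3(BJ)/def2-SVP in the gas phase.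

Where does the step lead? The step shows a reaction energy of -17.0 kcal/mol in electronic energy between the separate, relaxed molecules of the two sides at ωB97M-V/def2-TZVP//B3LYP-D3(BJ)/def2-SVP in the gas phase. The blind forecast of -17.0 kcal/mol for the reaction energy in electronic energy between the separate, relaxed molecules of the two sides at ωB97M-V/def2-TZVP//B3LYP-D3(BJ)/def2-SVP in the gas phase came out exactly right, which counts as a hit. The path shows a reaction energy of -11.7 kcal/mol in electronic energy between the minima at the two ends of the path at ωB97M-V/def2-TZVP//B3LYP-D3(BJ)/def2-SVP in the gas phase. It also shows a reaction energy of -5.3 kcal/mol in electronic energy between the minima at the two ends of the path at B3LYP-D3(BJ)/def2-SVP in the gas phase.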